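The exam question asks us to trace this step from its structures to its barrier: `COC/[CH:3]=[CH:6]/[CH2:8][S@@:9](C)=[O:4]>>COC[C@H:3]([CH:6]=[CH2:8])[O:4][S:9]C`.

Where between reactant and product does its saddle point lie?

As drawn, from left to right, this step is a [2,3]-sigmatropic rearrangement of an allylic sulfoxide or selenoxide (the Mislow-Evans type).

Start with the drawing. In the reactant, S9 carries a methyl group, the oxygen O4 and the methylene carbon C8. C8 is joined to C6, and C6 is double-bonded to C3, which bears a methoxymethyl group. In the product, O4 links C3 to S9, and S9 keeps its methyl group. C3 now carries a hydrogen, the methoxymethyl group and a vinyl group made of C6 and C8. So C3-O4 forms and C8-S9 breaks in the same step. C6-C8 rises to a double bond. C3-C6 drops to a single bond. S9-O4 drops to a single bond.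

For the saddle point, bond orders are Wiberg bond orders in the IAO basis and charges are IAO charges, at B3LYP-D3(BJ)/def2-SVP. How long are the forming and breaking bonds there, and which of them has come further? The atoms C3, C6, C8, S9 and O4 form a ring of five atoms at the transition state, with lengths of 2.09 Å for C3-O4 and 2.49 Å for C8-S9 at the transition state. The two ends of the path offer C8-S9 measuring 1.88 Å at the reactant end of the path and C3-O4 measuring 1.44 Å at the product end of the path. In bond order, the transition state has C3-O4 with a bond order of 0.34 at the transition state and C8-S9 with a bond order of 0.35. C3-O4 stands at 35% of its change in bond order, and C8-S9 stands at 58% of its change in bond order. C8-S9 is further along than C3-O4 at the transition state.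

What happens along the carbon chain and on the sulfur-oxygen link? The transition state has C6-C8 with a bond order of 1.48 at the transition state, C3-C6 with a bond order of 1.44 and S9-O4 with a bond order of 1.17.

Which way does charge move on that link? The sulfur atom has 1.04 e on S9 at the reactant end of the path, then 0.67 e on S9 at the transition state. The oxygen atom has -0.87 e on O4 at the reactant end of the path, then -0.70 e on O4 at the transition state.

That leaves the opening question. The two forming and breaking bonds have made 46% of their change in bond order on average, and the calculation finds a synchronicity of 0.76 at the transition state. The saddle point is central.

How high is the climb to this point, and where does the step end? Unless something else is named, barriers are counted from the reactant at its lowest located minimum and given in electronic energy, in the gas phase, at ωB97M-V/def2-TZVP//B3LYP-D3(BJ)/def2-SVP. The climb comes out as a barrier of 25.4 kcal/mol in electronic energy above the reactant at its lowest located minimum at ωB97M-V/def2-TZVP//B3LYP-D3(BJ)/def2-SVP in the gas phase. The step ends with a reaction energy of -0.1 kcal/mol in electronic energy between the reactant and the product, each at its lowest located minimum at ωB97M-V/def2-TZVP//B3LYP-D3(BJ)/def2-SVP in the gas phase. In solution an allylic sulfoxide is as a rule more stable than its sulfenate, so that rearrangement usually runs slightly uphill.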